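Bonds to make and break in `C[C:4](C)(C[C:6](O)=[O:9])[C:7](N)=O>>C[C:4]1(C)C[C@@:6]1(O)[O:9][C:7](N)=O`: C4-C6 and C7-O9 form, C4-C7 breaks, and C6-O9 drops to a single bond. The steps classed with this one are steps that start from one molecule, taken from two public data sets and computed anew; they share one pattern of bonds with it: a carbon-carbon bond forms, a carbon-oxygen bond forms, a carbon-carbon bond breaks and a carbon-oxygen double bond becomes a single bond. Of a structure only the changing bonds, and which of them have an atom in common, decide on membership; 10 non-hydrogen atoms is the largest member's size.

Reading the reactant: it is a single open-chain molecule holding a carboxylic acid and a primary amide. C4 is a quaternary carbon bearing two methyl groups, a methylene group and the amide carbon C7. That methylene group links C4 to the acid carbon C6. C6 bears a hydroxyl group and the carbonyl oxygen O9. C7 bears an amino group and its own carbonyl oxygen. C4 and C6 stand one methylene group apart, so a bond between them closes a three-membered ring. Along the chain, the atoms between C7 and O9 are C4, the methylene carbon and C6. Neither structure carries a formal charge.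

At the saddle point, C4, C6, O9 and C7 form a ring of four atoms.

New in the product is a cyclopropane ring made of C4, the methylene carbon and C6. C4 now bears the two methyl groups, the methylene group and C6. C6 now has four single bonds, to C4, the methylene carbon, the hydroxyl oxygen and O9. O9 now links C6 to C7, and C7 with its amino group and carbonyl oxygen makes up a carbamate.

In this class one molecule passes through the saddle point; its barriers here are measured from the minimum at the reactant end of the path, at B3LYP-D3(BJ)/def2-SVP, gas phase, on that level's own geometries and harmonic frequencies. A barrier with zero-point energy is the electronic barrier plus the change in the energy that vibrations retain at absolute zero. A correction of -3.3 kcal/mol leads from this step's barrier of 93.5 kcal/mol in electronic energy to 90.2 kcal/mol with zero-point energy. 118 of this class's steps give a median correction of -2.3 kcal/mol; their middle four fifths span -3.8 kcal/mol to -1.5 kcal/mol; the step told here lies inside that range. Taking 2.3 kcal/mol off the electronic barrier of each of these steps gave the one with zero-point energy to within 1.5 kcal/mol in at least four cases in five: the margin to keep. 93.5 kcal/mol less 2.3 kcal/mol leaves 91.2 kcal/mol; computed: 90.2 kcal/mol; the gap, 1.0 kcal/mol, lies inside the margin.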